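The ring of `COc1cccc([C:7]2=[C:3](C)[CH2:9][N:8]=[N:1][CH2:5]2)c1` has six atoms. C7 carries a methoxyphenyl ring and C3 carries a methyl group, and these two carbons are joined by the ring's carbon-carbon double bond. Next to them stand two methylene ends, C5 on the side of C7 and C9 on the side of C3. Each methylene end is bonded to one nitrogen, C5 to N1 and C9 to N8, and the two nitrogens are joined to each other by a double bond.

What does the step do to this ring? The reaction as drawn is `COc1cccc([C:7]2=[C:3](C)[CH2:9][N:8]=[N:1][CH2:5]2)c1>>COc1cccc([C:7]([C:3](C)=[CH2:9])=[CH2:5])c1.[N:8]#[N:1]`.

As drawn, from left to right, this step is a retro-Diels-Alder loss of dinitrogen from a 3,6-dihydropyridazine to a diene.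

Which bonds change can be read from the drawing. C9-N8 and C5-N1 break. C9-C3 and C7-C5 each rise to a double bond, N1-N8 rises to a triple bond, and C3-C7 drops to a single bond. N1 and N8 leave as dinitrogen.

What might be guessed from these structures alone? One would expect a strong release of energy. The forecaster reasoned that the triple bond of dinitrogen was exceptionally strong. It thought the new diene would add a small gain through conjugation with the methoxyphenyl ring. The forecaster reasoned that the stable dinitrogen would let the system crest the barrier without travelling far. It judged that the groups on C7 and C3 would have only a modest electronic influence on that barrier.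

How high is the climb? A convention comes first: the level is ωB97M-V/def2-TZVP//B3LYP-D3(BJ)/def2-SVP in the gas phase and the energies are given in electronic energy, unless something else is named; a barrier is counted from the reactant at its lowest located minimum. The saddle point of this step shows a barrier in electronic energy above the reactant at its lowest located minimum at ωB97M-V/def2-TZVP//B3LYP-D3(BJ)/def2-SVP in the gas phase that comes to 14.9 kcal/mol.

The blind forecast of 30.0 kcal/mol for the barrier in electronic energy above the reactant at its lowest located minimum at ωB97M-V/def2-TZVP//B3LYP-D3(BJ)/def2-SVP in the gas phase came out 15.1 kcal/mol too high.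

Does the starting point of the count change this number? The path has a minimum of its own at its reactant end. Here the calculation has a barrier in electronic energy above the minimum at the reactant end of the path at ωB97M-V/def2-TZVP//B3LYP-D3(BJ)/def2-SVP in the gas phase that comes to 14.9 kcal/mol.

What do other levels make of the same geometries? On the geometries optimised at B3LYP-D3(BJ)/def2-SVP, the saddle point's and those of the minima on both sides, the barrier in electronic energy above the reactant at its lowest located minimum in the gas phase comes to 11.9 kcal/mol at B3LYP-D3(BJ)/def2-SVP, 11.1 kcal/mol at B3LYP-D3(BJ)/6-31G(d), 16.2 kcal/mol at PBE0-D3(BJ)/def2-SVP, 17.8 kcal/mol at ωB97X-D/def2-SVP and 14.9 kcal/mol at ωB97M-V/def2-TZVP.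

Each of these can also be set beside the level of the geometries, one at a time. Set against B3LYP-D3(BJ)/def2-SVP, B3LYP-D3(BJ)/6-31G(d)//B3LYP-D3(BJ)/def2-SVP moves the barrier, counted from the reactant at its lowest located minimum, by 0.8 kcal/mol, which counts as about the same, both in electronic energy in the gas phase. Next, set against B3LYP-D3(BJ)/def2-SVP, PBE0-D3(BJ)/def2-SVP//B3LYP-D3(BJ)/def2-SVP raises the barrier, counted from the reactant at its lowest located minimum, by 4.3 kcal/mol, both in electronic energy in the gas phase. The third comparison is this: set against B3LYP-D3(BJ)/def2-SVP, ωB97X-D/def2-SVP//B3LYP-D3(BJ)/def2-SVP raises the barrier, counted from the reactant at its lowest located minimum, by 5.9 kcal/mol, both in electronic energy in the gas phase.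

What happens once a continuum surrounds the molecule? Two models of each of two media are at hand. Going from the gas phase to a conductor-like polarizable continuum model of toluene at B3LYP-D3(BJ)/def2-SVP, in electronic energy, raises the barrier, counted from the reactant at its lowest located minimum, by 1.2 kcal/mol, and going from the gas phase to the SMD (solvation model based on density) continuum model of toluene at B3LYP-D3(BJ)/def2-SVP, in electronic energy, raises the barrier, counted from the reactant at its lowest located minimum, by 1.8 kcal/mol. For the second medium, going from the gas phase to a conductor-like polarizable continuum model of acetonitrile at B3LYP-D3(BJ)/def2-SVP, in electronic energy, raises the barrier, counted from the reactant at its lowest located minimum, by 2.1 kcal/mol, and going from the gas phase to the SMD (solvation model based on density) continuum model of acetonitrile at B3LYP-D3(BJ)/def2-SVP, in electronic energy, raises the barrier, counted from the reactant at its lowest located minimum, by 3.0 kcal/mol.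

Where does the step lead beyond the saddle point? It leads to the diene `C=C(C)C(=C)c1cccc(OC)c1` and dinitrogen. The path closes with a reaction energy in electronic energy between the minima at the two ends of the path at ωB97M-V/def2-TZVP//B3LYP-D3(BJ)/def2-SVP in the gas phase that comes to -35.3 kcal/mol. Beside it stands a reaction energy in electronic energy between the minima at the two ends of the path at B3LYP-D3(BJ)/def2-SVP in the gas phase that comes to -30.2 kcal/mol.

The two products can also be taken apart from each other. The calculation then has a reaction energy in electronic energy between the separate, relaxed molecules of the two sides at ωB97M-V/def2-TZVP//B3LYP-D3(BJ)/def2-SVP in the gas phase that comes to -34.6 kcal/mol. On this last quantity, the blind forecast of -50.0 kcal/mol for the reaction energy in electronic energy between the separate, relaxed molecules of the two sides at ωB97M-V/def2-TZVP//B3LYP-D3(BJ)/def2-SVP in the gas phase came out 15.4 kcal/mol too low.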